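Question: what do the two molecules of `C=CC[N:6]=[N+:7]=[N-:3].FC(F)(F)[C:5]#[CH:2]>>C=CC[n:6]1[n:7][n:3][cH:2][c:5]1C(F)(F)F` become, and which bonds, between which atoms, are new on the product side?

On the left, `C=CC[N:6]=[N+:7]=[N-:3]` is allyl azide: the allyl group sits on N6, one end of the nitrogen chain N6, N7, N3, and the other end, N3, carries no further group. Its partner `[CH:2]#[C:5]C(F)(F)F` is a terminal alkyne in which C5 bears the trifluoromethyl group and C2 bears one hydrogen. The azide is drawn with a positive formal charge on N7 and a negative one on N3.

As drawn, from left to right, this step is a 1,3-dipolar cycloaddition of an azide to an alkyne.

On the right stands a single molecule, `C=CC[n:6]1[n:7][n:3][cH:2][c:5]1C(F)(F)F`, a triazole with a ring of five atoms. Two bonds form, N6-C5 and N3-C2. The new bond N6-C5 joins the nitrogen that bears the allyl group to the carbon that bears the trifluoromethyl group, which places these two groups on neighbouring ring atoms. The new bond N3-C2 joins the bare end of the nitrogen chain to the carbon that bears the hydrogen. The triple bond between C5 and C2 is gone, and that pair of atoms is now a ring bond. The product is drawn with no formal charges. No atom of either molecule is lost.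

Both reaction energies are differences between the separate, relaxed molecules of the two sides, product side less reactant side; geometries, harmonic frequencies and energies are all computed at B3LYP-D3(BJ)/def2-SVP in the gas phase; the class is one in which two molecules become one; each species counts as an ideal gas at 1 atm, 298.15 K.

For this step the calculation gives a reaction energy of -79.8 kcal/mol in electronic energy and of -62.5 kcal/mol in free energy: its correction is +17.3 kcal/mol.

Two molecules end as one, so free motion has turned into vibration: the entropy term alone comes to +13.7 kcal/mol; beside the entropy term stands +3.6 kcal/mol of zero-point energy and thermal enthalpy.

Taking every class together, over 22,021 computed steps in which two molecules become one, none larger than 28 non-hydrogen atoms, around a median of +18.1 kcal/mol, four in five of the corrections lie from +16.1 kcal/mol to +19.7 kcal/mol; so a step of no known class is estimated by its electronic reaction energy plus 18.1 kcal/mol, with 2.0 kcal/mol as the margin. That margin comes from the classes counted, most of them cycloadditions, and does not hold for every class: many steps that join two molecules add only about 15 kcal/mol.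

In this class by itself 427 steps are counted: a median correction of +18.3 kcal/mol, with four in five from +16.9 kcal/mol to +19.8 kcal/mol; the step told here stands inside that range.

With the class known, add 18.3 kcal/mol to a further step's electronic reaction energy to get the one in free energy, with a margin of 1.5 kcal/mol, as far as that range reaches from the median; neither margin says how accurate a reaction energy is at this level: each measures the spread of the correction.

This step by the coarser rule: -61.7 kcal/mol, against -62.5 kcal/mol from the calculation, a gap of 0.8 kcal/mol, inside that rule's margin of 2.0 kcal/mol.

The class's rule on this step: -79.8 kcal/mol plus 18.3 kcal/mol gives -61.5 kcal/mol, 1.0 kcal/mol from the computed -62.5 kcal/mol, inside the class's margin of 1.5 kcal/mol; the nearer estimate is the coarser one.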